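The forecaster thought of the sulfur atom before anything else on seeing the two structures. The step as drawn is `N#CCC[S:4]CCC#N.C[C:7](=[O:6])[O:1][OH:2]>>N#CCC[S:4](CCC#N)=[O:2].C[C:7]([OH:6])=[O:1]`. As drawn, from left to right, this step is an oxidation of a sulfide or thiophene at sulfur by a peracid. The barrier is computed for the neutral sulfide and the neutral peracid in the gas phase, so it gives no rate, and this step alone does not show how a sulfide compares with its sulfoxide. Partner A is `N#CCC[S:4]CCC#N`, which bears S4, and partner B is `C[C:7](=[O:6])[O:1][OH:2]`, which bears O1, O2, H2, O6 and C7.

In partner A, S4 is joined to two carbon chains, each ending in a cyano group. In partner B, O2 bears H2 and is joined to O1, O1 is joined to C7, and C7 bears O6 and a methyl group. Two bonds form in the same step, S4-O2 and H2-O6, and two break, O2-H2 and O2-O1. On the drawn product side, O1-C7 rises to a double bond, while C7-O6 drops to a single bond.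

The forecaster reasoned that S4 would attack O2 as a soft and polarizable nucleophile. It reasoned that the oxygen-oxygen bond would be weak and would give the attack an easy path. The forecaster argued that the cyano groups would draw electron density away and make the sulfur lone pairs less available. It expected a barrier somewhat above that of an unsubstituted dialkyl sulfide. The forecaster assumed that the shift of H2 to O6 would come almost free. For the geometry, the approach of S4 to O2 should be coupled to the stretch of O2-O1. The forecaster reasoned that this weak bond would stretch readily before sulfur had bound. The forecaster expected the proton to trail the heavier atoms. H2 should still be attached to O2 at the saddle point, with that bond only slightly stretched. The forecaster concluded that the saddle point would sit in the middle of the path.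

The calculation begins with the isolated partners. Partner A has the HOMO of partner A at -6.8 eV at B3LYP-D3(BJ)/def2-SVP, and partner B has the LUMO of partner B at -0.4 eV at B3LYP-D3(BJ)/def2-SVP. Read across in both directions, the gap from the HOMO of partner A to the LUMO of partner B at B3LYP-D3(BJ)/def2-SVP, 6.4 eV, is smaller than the gap from the HOMO of partner B to the LUMO of partner A at B3LYP-D3(BJ)/def2-SVP, 7.7 eV.

The height of the step is the next question. Energies enter at this point, and unless something else is named, an energy here is an electronic energy at ωB97X-D/def2-TZVP on geometries from B3LYP-D3(BJ)/def2-SVP in the gas phase and a barrier is counted from the complex of the two partners. The barrier in electronic energy above the complex of the two partners in the gas phase, always with the saddle point and the minima on both sides as optimised at B3LYP-D3(BJ)/def2-SVP, comes to 14.5 kcal/mol at B3LYP-D3(BJ)/def2-SVP, 14.8 kcal/mol at B3LYP/6-31G(d), 27.0 kcal/mol at M06-2X/6-31G(d), 26.2 kcal/mol at M06-2X/def2-TZVP and 22.5 kcal/mol at ωB97X-D/def2-TZVP. The blind forecast of 15.0 kcal/mol for the barrier in electronic energy above the complex of the two partners at ωB97X-D/def2-TZVP//B3LYP-D3(BJ)/def2-SVP in the gas phase turned out 7.5 kcal/mol too low. The whole step carries a reaction energy that comes to -50.2 kcal/mol in electronic energy between the minima at the two ends of the path at ωB97X-D/def2-TZVP//B3LYP-D3(BJ)/def2-SVP in the gas phase.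

The geometry of the saddle point comes next, beginning with the peroxide bond. The path opens with O2-O1 at 1.43 Å at the reactant end of the path, and the optimised saddle point has O2-O1 at 1.84 Å at the transition state. The forecast of 1.85 Å for O2-O1 turned out 0.01 Å too long, which counts as a hit. The bond to hydrogen starts out with O2-H2 at 0.99 Å at the reactant end of the path, and the saddle point shows O2-H2 at 1.01 Å at the transition state. The forecast of 1.02 Å for O2-H2 turned out 0.01 Å too long, which counts as a hit. The two bonds on their way in stand at S4-O2 at 2.14 Å and H2-O6 at 1.62 Å. Their final values are S4-O2 at 1.53 Å at the product end of the path and H2-O6 at 1.00 Å.

What remains is the electronic character of the saddle point and its place on the path. For this, by bond order is meant the Wiberg bond order in the IAO basis, by charge the IAO charge, at B3LYP-D3(BJ)/def2-SVP. Charge passes between the molecules: partner A has given up 0.44 e of charge at the transition state, and partner B has taken up 0.44 e of charge at the transition state. The sulfur atom shows S4 with a charge of 0.09 e at the reactant end of the path and S4 with a charge of 0.41 e at the transition state. The oxygen bound to C7 shows O1 with a charge of -0.15 e at the reactant end of the path and O1 with a charge of -0.35 e at the transition state.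

The bonds themselves can then be followed one at a time. Along the path the bonds change in one stage. Along the path O2-H2 lags behind O2-O1, and along the path H2-O6 and O2-H2 change together. The saddle point carries a bond order of 0.45 for S4-O2 at the transition state and a bond order of 0.50 for O2-O1. S4-O2 has made 38% of its change in bond order, and O2-O1 has made 48% of its change in bond order. H2-O6 has made 16% of its change in bond order, and O2-H2 has made 8% of its change in bond order. The four forming and breaking bonds have made 28% of their change in bond order on average. The same structure has a synchronicity of 0.62 at the transition state. The blind forecast that the transition state would be central does not hold: the saddle point is early.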